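`[H]/N=[C:2]1/[C:9](=C)[C:1](=O)[CH2:7]1`

Which bonds among C1, C2, C7 and C9 have to be broken, and which have to be made up to double bonds? Look at the reaction as drawn: `[H]/N=[C:2]1/[C:9](=C)[C:1](=O)[CH2:7]1>>N=[C:2]=[CH2:7].C=[C:9]=[C:1]=O`. The steps classed with this one are steps that start from one molecule, taken from two public data sets and computed anew; they share one pattern of bonds with it: two carbon-carbon bonds break and two carbon-carbon single bonds become double bonds. In the steps of one class the same bonds change and the same ones share an atom; the members have at most 10 non-hydrogen atoms. You start from one molecule, a four-membered carbon ring with C2, C9, C1 and C7 in that order round it. What does each ring atom carry? C2 carries a double bond to an imine nitrogen, and that nitrogen bears one hydrogen. C9 carries a double bond to an exocyclic methylene carbon. C1 is a ketone carbon, with its double bond to oxygen. C7 is a methylene carbon with two hydrogens, and it joins C1 to C2. Now, what happens to the ring? C7-C1 breaks and C2-C9 breaks, and these are the two opposite sides of the ring. What do the remaining sides do? C7-C2 rises to a double bond, and C1-C9 rises to a double bond. What do you have at the end? Two open-chain molecules. `[CH2:7]=[C:2]=N` has C2 between two double bonds, one to C7 and one to the nitrogen, and `C=[C:9]=[C:1]=O` has a row of three double bonds, from the methylene carbon through C9 and C1 to the oxygen. In this class one molecule passes through the saddle point; level, geometries and harmonic frequencies: B3LYP-D3(BJ)/def2-SVP, gas phase; both barriers count from the minimum at the reactant end of the path. At absolute zero the vibrations still hold energy, the zero-point energy; its change up to the saddle point corrects the electronic barrier. -4.1 kcal/mol: that is the correction of this step, whose barrier is 66.9 kcal/mol in electronic energy and 62.8 kcal/mol with zero-point energy. Among 63 steps of this class the correction runs from -4.4 kcal/mol to -2.0 kcal/mol in four cases of five, with -3.1 kcal/mol as its median; the step told here lies inside that range. An estimate for a further step of the class: its electronic barrier with 3.1 kcal/mol taken off, give or take 1.3 kcal/mol; at least four counted steps in five bear that out. Checked on this step itself: 63.8 kcal/mol from the rule, 62.8 kcal/mol from the calculation, a distance of 1.0 kcal/mol, inside the margin.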